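`O=C1CC[N+:5](=[CH2:4])[N-:6]1.C[CH:7]=[CH2:2]>>C[C@@H:7]1[CH2:4][N:5]2CCC(=O)[N:6]2[CH2:2]1`

`O=C1CC[N+:5](=[CH2:4])[N-:6]1.CNC(=O)[CH:7]=[CH2:2]>>CNC(=O)[C@H:7]1[CH2:4][N:5]2CCC(=O)[N:6]2[CH2:2]1`

The pair shown is made of two reactions of a single class: each time, from left to right as drawn, a 1,3-dipolar cycloaddition of an azomethine imine to an alkene.

Same in both: the left-hand side pairs one azomethine imine, a five-membered ring holding a carbonyl group, with one alkene that carries a single substituent. In the azomethine imine, the methylene carbon C4 is double-bonded to N5, which has the formal positive charge; N6, bonded to N5 and to the carbonyl carbon, has the formal negative charge. The alkene has a terminal C2 and a substituted C7. The bond changes are also shared by the methyl member and the methylcarbamoyl member: C4-C7 forms, N6-C2 forms, C4-N5 drops to a single bond and C7-C2 drops to a single bond. The formal charges on N5 and N6 are gone on the right-hand side. Each right-hand side is one neutral molecule with two five-membered rings sharing the nitrogen-nitrogen bond. The new ring runs through C4, N5, N6, C2 and C7. The changed group is the one on C7: a methyl group in the methyl member; in the methylcarbamoyl member, a carbonyl carbon bonded to C7, with a methyl group on its amide nitrogen. On each side, that group sits directly on C7, an atom whose bonds change.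

The structures of reactants and products were optimised once, in the gas phase, and both media use them; only the medium changes; the reaction energies stay electronic and at B3LYP-D3(BJ)/def2-SVP; two reaction energies within 1.0 kcal/mol of each other are too close to call; otherwise the more negative one is named as the lower; one definition serves both members: right-hand side less left-hand side, taken between the separate, relaxed molecules of the two sides. Taken in the gas phase, the reaction energy is -42.2 kcal/mol in the methyl member's case and -44.4 kcal/mol in the methylcarbamoyl member's, so that the methylcarbamoyl member lies 2.2 kcal/mol lower. In a conductor-like polarizable continuum model of toluene, -39.0 kcal/mol is computed as the reaction energy of the methyl member, -40.2 kcal/mol as that of the methylcarbamoyl member, so that the methylcarbamoyl member lies 1.2 kcal/mol lower. Subtracting the methyl member's reaction energy from the methylcarbamoyl member's gives the energy of a formal exchange: the methylcarbamoyl member's reaction forwards, the methyl member's backwards. Between the gas phase and the conductor-like model of toluene the shifts in reaction energy are +3.2 kcal/mol for the methyl member, +4.2 kcal/mol for the methylcarbamoyl member; the difference reads -2.2 kcal/mol in the gas phase and -1.2 kcal/mol in the conductor-like model of toluene and so changes by 1.0 kcal/mol. In this class, where 288 pairs of 303 reactions are counted, a pair's difference changes by a median of 0.4 kcal/mol, against 2.9 kcal/mol for a reaction energy alone, both as sizes; in eight pairs out of ten the change is 0.8 kcal/mol or less; of 200 pairs with a lower member in the gas phase, that member is still the lower in the conductor-like model of toluene in 184, the other one in none, and the call is too close in 16; the pairs counted for the class include this pair. Looking ahead to the next pair of this class, no correction is applied: the difference in the gas phase is taken over in the conductor-like model of toluene, and eight times out of ten that misses by 0.8 kcal/mol or less; in 184 of the 200 ranked pairs the lower member stays the same; single reaction energies are shifted at least twice as much, 2.9 kcal/mol against 0.4 kcal/mol in the median; agreement between the two settings is counted; the accuracy of the continuum model is a separate matter. The rule, applied to this pair, misses by 1.0 kcal/mol, outside the 0.8 kcal/mol allowed; in the gas phase as in the conductor-like model of toluene, the lower reaction energy belongs to the methylcarbamoyl member.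

How often such an estimate holds was counted on some computed cases of the class; for further cases it may hold less often.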